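The first structure is `NNC(=O)C(N)=O`, with labels `N[C:8](=[O:6])[C:3](=O)[NH:2]N`. As drawn, it has two carbonyl carbons side by side, C8 and C3, joined by a single bond. C8 carries the oxygen O6 and an amino group. C3 carries a carbonyl oxygen of its own and the nitrogen N2, and N2 bears the hydrogen H2 and a further amino group. What does the opening step change in this molecule? In step 1 C8-H2 forms and N2-H2 and C3-C8 break.

What shape do the reacting atoms make? In the reactant H2 sits on N2, N2 on C3 and C3 on C8, and the new bond joins C8 to H2. That closes a loop. At the saddle point the reacting atoms form a ring of four atoms: H2, N2, C3 and C8.

Which parts of the molecule stay outside this ring? Both amino groups, the oxygen O6 and the carbonyl oxygen on C3 are drawn with unchanged neighbours on the two sides of the step.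

How do the three distances stand at the saddle point? The optimised structure has lengths of 1.42 Å for C8-H2 and 1.29 Å for N2-H2 and 2.16 Å for C3-C8 at the saddle point of step 1.

What do the bond orders say of this one picture? Here by bond order is meant the Wiberg bond order in the IAO basis, by charge the IAO charge, at B3LYP-D3(BJ)/def2-SVP on the data set's geometries. The calculation finds C8-H2 with a bond order of 0.37 at the saddle point of step 1, N2-H2 with a bond order of 0.41 and C3-C8 with a bond order of 0.27. The fourth side of the ring is drawn single in the reactant and double in one of the products. It comes out as N2-C3 with a bond order of 1.49 at the saddle point of step 1.

What molecules does that give? The product side holds two, `NC=O` and `NN=C=O`, with labels `N[CH:8]=[O:6]` and `N[N:2]=[C:3]=O`. In the one, C8 keeps O6 and its amino group and bears H2 at the place where C3 was attached. In the other, N2 bears its amino group and nothing else besides C3. There N2-C3 rises to a double bond, and C3 stands between two double bonds, one to N2 and one to its oxygen.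

What is a label worth when it is taken from these two molecules into the next step? One atom, one label, from the first structure to the last: that is our bookkeeping. Among like atoms of a molecule the calculations do not say which one carries a label on.

What changes when the two molecules are set against each other? In step 2 N2-C8 and C3-O6 form. In the second step's reactants N2 is drawn with a double bond to its carbon neighbour. In the partner molecule of the second step, C8 is drawn with a double bond to O6. Each end of the one meets an end of the other: nitrogen meets carbon, and carbon meets oxygen. In the second step the reacting atoms at the saddle point form a ring of four atoms, N2, C3, O6 and C8.

How do the two new bonds stand at this saddle point? The computed geometry shows lengths of 2.18 Å for N2-C8 and 1.62 Å for C3-O6 at the saddle point of step 2. In bond order the picture has N2-C8 with a bond order of 0.24 and C3-O6 with a bond order of 0.59.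

And the two double bonds that are drawn single in the product? They appear as C8-O6 with a bond order of 1.26 at the saddle point of step 2 and N2-C3 with a bond order of 1.45.

What does the closing structure look like? It is one molecule, `NC1OC(=O)N1N`, with labels `N[CH:8]1[O:6][C:3](=O)[N:2]1N`. In the second step's product a four-membered ring has closed, made of C8, O6, C3 and N2 in turn. C8-O6 drops to a single bond, and N2-C3 drops to a single bond. Outside the ring, C8 bears the former H2 and an amino group. The ring's carbonyl carbon has its oxygen, and N2 has its amino group.

What has changed over the whole chain of steps? From the first structure to the last, by the labels: C8-H2, N2-C8 and C3-O6 are there at the end and were not at the start; N2-H2 and C3-C8 were there at the start and are not at the end.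

How does the energy profile of this chain of steps look as a whole?

A barrier counts from the side before its step, each molecule optimised on its own, and stands, like every energy here, at B3LYP-D3/TZVP in the gas phase; all are electronic energies, without zero-point or thermal corrections. Bond orders and charges are ours, at B3LYP-D3(BJ)/def2-SVP on the RGD1 data set's geometries; the energies, at B3LYP-D3/TZVP, are the set's own; it tied each saddle point to its reaction by a trained classifier and reports no path followed from any of them at a DFT level.

The data set computed each step by itself, as a separate entry. Laying them end to end is our doing: one entry's product side is the next entry's reactant side, and its energies in the two entries agree within 0.05 kcal/mol. Nothing in the numbers says that a molecule would take this road. Step by step, in kcal/mol from the starting molecule, a minus sign for below: barrier 87.4, saddle point 87.4, products 30.2; barrier 22.6, saddle point 52.8, product 28.8.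

For the ring compound, the end of this chain lies 28.8 kcal/mol above the starting molecule.

For the ring closure, the saddle point of step 2 lies 52.8 kcal/mol above the starting molecule: the products of step 1 lie 30.2 kcal/mol above the starting molecule, and step 2's barrier of 22.6 kcal/mol comes on top of that.

Over all points of the profile, no point of this chain lies higher than the saddle point of step 1, 87.4 kcal/mol above the starting molecule.

Among the two steps, step 1 has the largest barrier, 87.4 kcal/mol, which is also the largest rise to any later saddle point: judged by electronic energy, it is the slowest step of this chain.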